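How high is the barrier for this step, and how far along are the new bonds at its transition state?

The forecaster thought first of the ester group on the azide. Let us put the step on the table before following that thought: `COC(=O)[N:3]=[N+:7]=[N-:5].COC[CH:9]=[CH2:8]>>COC[C@@H:9]1[N:3](C(=O)OC)[N:7]=[N:5][CH2:8]1`. As drawn, from left to right, this step is a 1,3-dipolar cycloaddition of an azide to an alkene. Partner A is `COC(=O)[N:3]=[N+:7]=[N-:5]`, which bears N3, N5 and N7, and partner B is `[CH2:8]=[CH:9]COC`, which bears C8 and C9.

Read the drawing slowly. N3 bears the ester group, N7 is the central nitrogen of the azide, and N5 is its terminal nitrogen. C9 bears the methoxymethyl group, and C8 is the methylene end of the alkene. Two bonds form, N3-C9 and N5-C8, and they close a ring of five atoms. N3-N7 drops to a single bond, and C9-C8 drops to a single bond as well.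

Now back to the forecaster, who had only these structures to go on. The forecaster reasoned that the ester group would pull the azide orbitals down. The filled orbital of the alkene should then feed the empty orbital of the azide. The forecaster judged the alkene to be only weakly activated, and it reasoned that this would keep the step from being easy. The forecaster expected N5-C8 to be the shorter forming bond at the transition state, because N5 and C8 are the two terminal atoms. N3-C9 should stay the longer one, with the ester group on one end and the substituent on the other. Both distances should remain long beside the final single bonds. Ring formation should release energy, and the forecaster concluded that the transition state would be early.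

Let us begin with the geometry, which is the easiest thing to picture. The optimised structure has N5-C8 at 2.10 Å at the transition state, and the forecast of 2.15 Å for N5-C8 came out 0.05 Å too long, which counts as a hit. The other forming bond sits at N3-C9 at 2.20 Å. The forecast of 2.35 Å for N3-C9 came out 0.15 Å too long, which counts as a hit. The ring in the product has N5-C8 at 1.48 Å at the product end of the path and N3-C9 at 1.47 Å.

How far have the bonds come at the saddle point? Bond orders are Wiberg bond orders in the IAO basis and charges are IAO charges, at B3LYP-D3(BJ)/def2-SVP. The two new bonds stand at an N5-C8 bond order of 0.39 at the transition state and an N3-C9 bond order of 0.29. Inside the partners the same structure has an N3-N7 bond order of 1.33, a C9-C8 bond order of 1.55 and an N7-N5 bond order of 2.16. N5-C8 stands at 39% of its change in bond order, and N3-C9 stands at 31% of its change in bond order. On average the two forming bonds stand at 35% of their change in bond order, with a synchronicity of 0.89 at the transition state. The blind forecast that the transition state would be early holds: the saddle point is early.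

That leaves the energy, so let us turn to your first question. What follows is electronic energy with zero-point energy at ωB97M-V/def2-TZVP on geometries from B3LYP-D3(BJ)/def2-SVP in the gas phase, with each barrier counted from the complex of the two partners, wherever nothing else is named. Bending each partner into its saddle-point shape carries a price: the electronic distortion energy of partner A at B3LYP-D3(BJ)/def2-SVP in the gas phase, 24.4 kcal/mol, is larger than that of partner B, 8.0 kcal/mol. The 24.4 kcal/mol of electronic energy to distort partner A, the 8.0 kcal/mol of electronic energy to distort partner B and the electronic interaction energy of -21.8 kcal/mol between them add up to the barrier of 10.6 kcal/mol in electronic energy above the separated molecules at B3LYP-D3(BJ)/def2-SVP in the gas phase. Across the whole step the calculation finds a -24.9 kcal/mol reaction energy between the minima at the two ends of the path, in electronic energy with zero-point energy at ωB97M-V/def2-TZVP//B3LYP-D3(BJ)/def2-SVP in the gas phase. The height you asked about comes to a 24.3 kcal/mol barrier above the complex of the two partners, in electronic energy with zero-point energy at ωB97M-V/def2-TZVP//B3LYP-D3(BJ)/def2-SVP in the gas phase. The blind forecast of 20.0 kcal/mol for the barrier in electronic energy with zero-point energy above the complex of the two partners at ωB97M-V/def2-TZVP//B3LYP-D3(BJ)/def2-SVP in the gas phase came out 4.3 kcal/mol too low.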